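`COC[C:6](=[C:3]=[O:2])[C:7](C)=[O:4].C[C:9](C(F)(F)F)=[O:10]`

What is the barrier of the step below at each of two levels of theory, where does it stand among the steps of its class, and what margin belongs on a next step of that class?

On C6 of the ketene sit a methoxymethyl group and an acetyl group, whose carbonyl carbon is C7 and whose oxygen is O4; on C9 of the ketone sit a methyl group and a trifluoromethyl group, and O10 is the carbonyl oxygen there: `COC[C:6](=[C:3]=[O:2])[C:7](C)=[O:4].C[C:9](C(F)(F)F)=[O:10]>>COC[C:6]1=[C:7](C)[O:4][C@@:9](C)(C(F)(F)F)[O:10][C:3]1=[O:2]`.

The step drawn here, read from left to right, is a [4+2] cycloaddition of an alpha-oxoketene with a carbonyl compound to a 1,3-dioxin-4-one.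

The first molecule carries a cumulated chain: C6 is doubly bonded to C3, and C3 is doubly bonded to O2. C3 has only C6 and O2 as neighbours. Through the acetyl group on C6, the atoms O4, C7, C6 and C3 make a row of four, with an oxygen at one end and the ketene carbon at the other. The second molecule is a ketone that brings the two atoms C9 and O10 to the ends of that row. Two bonds form: O4-C9 joins the acetyl oxygen to the ketone carbon, and C3-O10 joins the ketene carbon to the ketone oxygen. O4-C7 drops to a single bond, C6-C3 drops to a single bond, and C9-O10 drops to a single bond. C7-C6 rises to a double bond. The product holds a new six-membered ring of C6, C7, O4, C9, O10 and C3. In it, C9 bears the oxygens O4 and O10 beside its methyl and trifluoromethyl groups, and it is the one stereocentre drawn. C3 bears O10 and its carbonyl oxygen O2, while C6 and C7 carry the methoxymethyl and methyl groups on the ring double bond.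

Both barriers are electronic energies in the gas phase, counted from the complex of the two partners, on geometries from B3LYP-D3(BJ)/def2-SVP. Counted from the separated molecules this step's barrier at B3LYP/def2-SVP is 6.4 kcal/mol: the two first bind to a complex 4.1 kcal/mol below them, and it is from that complex that the climb to the saddle point starts; so the barriers here count from it. The depth of the complex is no sharp number here: in a double-zeta basis close partners borrow each other's basis functions, and that lowers both the complex and the transition state by a few kcal/mol against the separated molecules. From B3LYP/def2-SVP to B3LYP-D3(BJ)/def2-SVP this step's barrier goes from 10.5 kcal/mol to 9.1 kcal/mol: by -1.4 kcal/mol. The class's own record, 248 steps computed alike: a median move of -0.7 kcal/mol, eight of ten from -1.7 kcal/mol to +1.4 kcal/mol: this step lies inside that span. The barrier at B3LYP/def2-SVP with the class's median added came within 2.1 kcal/mol of the barrier at B3LYP-D3(BJ)/def2-SVP in eight of ten or more of these steps: allow for as much on a next step of the class. On this step itself 10.5 kcal/mol with the median added gives 9.8 kcal/mol, 0.7 kcal/mol from the 9.1 kcal/mol at B3LYP-D3(BJ)/def2-SVP: within that allowance; with nothing added the two barriers lie 1.4 kcal/mol apart; this step is one of the 248 steps counted.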